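`CC/[CH:1]=[CH:2]/[C+](OC)[CH:8]=[CH2:6]`

C6-C1 is the one new bond in `CC/[CH:1]=[CH:2]/[C+](OC)[CH:8]=[CH2:6]>>CC[C@H:1]1[CH2:6][CH+:8]C(OC)=[CH:2]1`. No bond breaks as drawn. C6-C8 drops to a single bond. C2-C1 drops to a single bond, and the bond from C2 to the methoxy-bearing carbon rises to a double bond. I read the atoms off next. C1 carries the ethyl group, C6 is the methylene end, and the methoxy group stands on the carbon with the formal charge. On the right, that charge stands on C8. The product holds a five-membered ring. As drawn, from left to right, this step is a 4 pi electrocyclic ring closure of a pentadienyl cation.

That settles the structures, and I turn to the climb. How high is the saddle point? How far does that height move when I change the kind of energy I count? Where does the step end? I fix my terms now: unless something else is named, an energy here is an electronic energy at ωB97M-V/def2-TZVP on geometries from B3LYP-D3(BJ)/def2-SVP in the gas phase, and a barrier is counted from the reactant at its lowest located minimum.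

I start from the bare number, and the saddle point stands at a barrier of 21.5 kcal/mol in electronic energy above the reactant at its lowest located minimum at ωB97M-V/def2-TZVP//B3LYP-D3(BJ)/def2-SVP in the gas phase. I bring in the zero-point term next, and I write a barrier of 20.7 kcal/mol in electronic energy with zero-point energy above the reactant at its lowest located minimum at ωB97M-V/def2-TZVP//B3LYP-D3(BJ)/def2-SVP in the gas phase. Enthalpy is my next stop, with a barrier of 20.0 kcal/mol in enthalpy above the reactant at its lowest located minimum at ωB97M-V/def2-TZVP//B3LYP-D3(BJ)/def2-SVP in the gas phase. Seen as a shift, going from electronic energy to enthalpy at B3LYP-D3(BJ)/def2-SVP in the gas phase lowers the barrier, counted from the reactant at its lowest located minimum, by 1.5 kcal/mol. I move on to free energy, and the harmonic modes give a barrier of 21.8 kcal/mol in free energy (harmonic, 1 atm) above the reactant at its lowest located minimum at ωB97M-V/def2-TZVP//B3LYP-D3(BJ)/def2-SVP in the gas phase.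

Now the soft vibrations. The treatment of low modes after Grimme gives each vibration an entropy between that of a harmonic oscillator and that of a free rotor, the softer the vibration the closer to the rotor, and it leaves zero-point energy and enthalpy harmonic. I apply it and get a barrier of 21.5 kcal/mol in free energy (low modes after Grimme, 1 atm) above the reactant at its lowest located minimum at ωB97M-V/def2-TZVP//B3LYP-D3(BJ)/def2-SVP in the gas phase.

The standard state is my last switch. On the harmonic route I get a barrier of 21.8 kcal/mol in free energy (harmonic, 1 M) above the reactant at its lowest located minimum at ωB97M-V/def2-TZVP//B3LYP-D3(BJ)/def2-SVP in the gas phase. On the route after Grimme I get a barrier of 21.5 kcal/mol in free energy (low modes after Grimme, 1 M) above the reactant at its lowest located minimum at ωB97M-V/def2-TZVP//B3LYP-D3(BJ)/def2-SVP in the gas phase.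

Now the end of the path. I find a 3.5 kcal/mol reaction energy in electronic energy between the minima at the two ends of the path at ωB97M-V/def2-TZVP//B3LYP-D3(BJ)/def2-SVP in the gas phase. The step has a 5.3 kcal/mol reaction energy in electronic energy between the minima at the two ends of the path at B3LYP-D3(BJ)/def2-SVP in the gas phase.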